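Start with what the drawing puts at the reacting atoms, here in full: `CC(C)[C:2](=[N:4]\C)/[CH:5]=[C:7](/C)[O:8][C:9](C)=O>>CC(C)/[C:2]([N:4](C)[C:9](C)=O)=[CH:5]/[C:7](C)=[O:8]`. As drawn, from left to right, this step is a 1,5-shift of an acyl group from oxygen to nitrogen. What sits on the nitrogen? N4 carries a methyl group and is double-bonded to C2, and C2 carries an isopropyl group. What stands next to C2? That is C5, which bears one hydrogen and is double-bonded to C7. C7 carries a methyl group and O8, and O8 carries the acetyl group, whose carbonyl carbon is C9, with a methyl group and a carbonyl oxygen of its own. The reactant is at once an imine and an enol acetate. And the product? It is an enamide that is also a methyl ketone, with the acetyl group on N4. Which bonds change, then? N4-C9 forms and O8-C9 breaks. C2-C5 rises to a double bond, and so does C7-O8. N4-C2 drops to a single bond, and so does C5-C7. A barrier is counted from the reactant at its lowest located minimum; the geometries are those optimised in the gas phase, and a solvent model enters by single-point energies on them; one level serves throughout, B3LYP-D3(BJ)/def2-SVP, and the energies are electronic. This step's barrier is 5.7 kcal/mol in the gas phase and 4.6 kcal/mol in a conductor-like polarizable continuum model of toluene; the shift with the change of medium is -1.1 kcal/mol. Across the 155 steps counted in this class, a median shift of -0.9 kcal/mol is found, and a span of -1.5 kcal/mol to -0.2 kcal/mol for eight of ten; this step belongs to those counted and lies within that span. As for a further step of this class, the estimate of the barrier in the conductor-like model of toluene is the value in the gas phase less 0.9 kcal/mol; the margin on that is 0.7 kcal/mol (so far does the span reach from its median); the margin tells how well the one medium's barrier can stand in for the other's, nothing on the continuum model's accuracy; the margin of this class is larger than half of its median shift (0.7 kcal/mol against 0.9 kcal/mol): in eight of ten counted steps the barrier shifts the same way, by -1.5 kcal/mol at one end and -0.2 kcal/mol at the other. Taking this step as the case, 5.7 kcal/mol less 0.9 kcal/mol is 4.8 kcal/mol, beside 4.6 kcal/mol computed in the conductor-like model of toluene, so that 0.2 kcal/mol lies between the two, inside the margin; had nothing been taken off, 1.1 kcal/mol would lie between the two.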